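In `C[N:8]=[C:6]=Nc1ccc(F)cc1.[O:5]=[CH:9][OH:1]>>C[NH:8]/[C:6](=N/c1ccc(F)cc1)[O:5][CH:9]=[O:1]`, the bonds to be made are N8-H1 and C6-O5, and the bond to be broken is O1-H1.

The step drawn here, read from left to right, is an addition of a carboxylic acid to a carbodiimide over a ring of six, giving the O-acylisourea.

What are the two molecules? In `C[N:8]=[C:6]=Nc1ccc(F)cc1`, the carbodiimide, C6 is the central carbon, double-bonded to N8 and to the other nitrogen. N8 carries a methyl group, and the other nitrogen carries a benzene ring with a fluorine para to that nitrogen. In `[O:5]=[CH:9][OH:1]`, the carboxylic acid, C9 bears one hydrogen and is double-bonded to O5 and single-bonded to O1, and O1 holds H1.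

What becomes of each reacting atom? H1 passes from O1 to N8, while the carbonyl oxygen O5 bonds to C6. N8-C6 drops to a single bond, O5-C9 drops to a single bond, and C9-O1 rises to a double bond.

What does the product look like at these atoms? In `C[NH:8]/[C:6](=N/c1ccc(F)cc1)[O:5][CH:9]=[O:1]`, O5 bridges C6 and C9, N8 bears the former H1 and the methyl group, and O1 is the carbonyl oxygen on C9.

The zero of every barrier is the separated molecules; a solvent model enters by single points alone, on the geometries optimised in the gas phase; all barriers rest on electronic energies from B3LYP-D3(BJ)/def2-SVP.

In a conductor-like polarizable continuum model of acetonitrile this step's barrier is 4.7 kcal/mol; in the SMD (solvation model based on density) continuum model of acetonitrile it is 5.5 kcal/mol, and the shift is +0.8 kcal/mol.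

Across the 69 steps counted in this class, the shift of the barrier has +0.8 kcal/mol as its median and +0.5 kcal/mol to +1.2 kcal/mol as the span of eight in ten; this step, itself not counted, lies within that span.

When a further step of the class is taken up, the barrier in the SMD model of acetonitrile is estimated as the one in the conductor-like model of acetonitrile plus 0.8 kcal/mol; that estimate has a margin of 0.4 kcal/mol, the farthest that the span runs from its median; the margin is as wide as the shift scatters in the class and says nothing of a model's accuracy.

For the step at hand, 4.7 kcal/mol plus 0.8 kcal/mol gives 5.5 kcal/mol, the very value computed in the SMD model of acetonitrile, to the tenth; the barrier in the conductor-like model of acetonitrile, left as it is, lies 0.8 kcal/mol from the value computed in the SMD model of acetonitrile. For steps of this kind the more reliable ωB97M-V/def2-TZVP puts the gas-phase barrier about 6 kcal/mol higher than B3LYP-D3(BJ)/def2-SVP does.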